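`CC[C:3]#[N+:2][S-:7].C[N:9]=[CH2:4]`

I have two bonds to make, C3-N9 and S7-C4, in this step: `CC[C:3]#[N+:2][S-:7].C[N:9]=[CH2:4]>>CC[C:3]1=[N:2][S:7][CH2:4][N:9]1C`. The step drawn here, read from left to right, is a 1,3-dipolar cycloaddition of a nitrile sulfide to an imine.

I take the left partner. The nitrile sulfide `CC[C:3]#[N+:2][S-:7]` has the chain C3, N2, S7 as its reacting part. C3 carries an ethyl group. N2 has a formal positive charge and S7 a formal negative charge. C3-N2 is drawn as a triple bond here.

I take the right partner. The imine `C[N:9]=[CH2:4]` has a double bond between N9 and C4. N9 carries a methyl group. C4 is a methylene end.

Now I match the ends. C3 has to meet N9. S7 has to meet C4. The drawing settles that pairing. I write down the other side: `CC[C:3]1=[N:2][S:7][CH2:4][N:9]1C`. The product holds a five-membered ring. Its atoms run C3, N2, S7, C4, N9 and back to C3. C3-N2 is drawn as a double bond there. N9-C4 drops to a single bond. The formal charges are gone. The ethyl group stays on C3 and the methyl group stays on N9. No atom leaves.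

That is all the drawing gives me. Now I need numbers. I fix my terms: the level is B3LYP-D3(BJ)/def2-SVP in the gas phase, the energies are given in electronic energy and a barrier is counted from the complex of the two partners, unless something else is named. By bond order is meant the Wiberg bond order in the IAO basis, by charge the IAO charge.

Where does the transition state lie? 23% of the stretch of the path in which the bonds change lies before the transition state.

How far have the two forming bonds come at the transition state? Early or late is judged here by the bond orders: on average the two forming bonds have come 23% of their way at the transition state (early under 40%, late over 60%), which makes it early; the place on the way, in per cent of the stretch, is a second measure. The path has a single stage.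

How high is the barrier? The calculation gives a barrier that comes to 7.5 kcal/mol above the complex of the two partners, in electronic energy at B3LYP-D3(BJ)/def2-SVP in the gas phase. Beside it stands a barrier that comes to 9.6 kcal/mol above the complex of the two partners, in electronic energy at ωB97M-V/def2-TZVP//B3LYP-D3(BJ)/def2-SVP in the gas phase.

Now I walk the path. I look at C3-N9 and S7-C4. 25% of the way along the stretch of the path in which the bonds change, the electronic energy at B3LYP-D3(BJ)/def2-SVP in the gas phase lies 7.4 kcal/mol above the complex of the two partners; C3-N9 measures 2.05 Å (bond order 0.33), S7-C4 measures 2.76 Å (0.25).

I stay on the same two bonds, C3-N9 and S7-C4. 100% of the way along that stretch, the energy lies at -29.6 kcal/mol; C3-N9 measures 1.42 Å (bond order 1.05), S7-C4 measures 1.86 Å (0.95).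

The point at 100% of that stretch is not the path's end: its energy stands 4.0 kcal/mol above the minimum at the product end of the path. The step carries a -33.6 kcal/mol reaction energy between the minima at the two ends of the path, in electronic energy at B3LYP-D3(BJ)/def2-SVP in the gas phase.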